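`CC(C)(Br)[C:4]#[CH:7].C[S:9][OH:3]>>CC(C)(Br)/[CH:4]=[CH:7]/[S@@:9](C)=[O:3]`

`CC(C)(c1cccc(Cl)c1)[C:4]#[CH:7].C[S:9][OH:3]>>CC(C)(c1cccc(Cl)c1)/[CH:4]=[CH:7]/[S@:9](C)=[O:3]`

Read from left to right, both reactions drawn here are of one class: each is a syn addition of a sulfenic acid to an alkyne over five centres, giving the vinyl sulfoxide.

In both reactions the sulfenic acid is the same molecule, `C[S:9][OH:3]`: S9 bears a methyl group and is bonded to O3, which carries H3. Both alkynes also share a terminal triple bond, C4-C7, in which C7 carries a hydrogen atom and C4 is bonded to a saturated carbon bearing two methyl groups. Two bonds form, C4-H3 and C7-S9, and one breaks, O3-H3. C4-C7 is drawn as a triple bond in the alkyne and as a double bond in the product. O3 stays on S9, and the sulfur-oxygen link, drawn single in the acid, is drawn double in the product.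

The one group that is changed stands on the saturated carbon. In the bromo member it is a bromine atom. In the 3-chlorophenyl member it is a phenyl ring carrying a chlorine atom meta to its point of attachment. The saturated carbon is itself no reacting atom: it is next to C4, which receives H3, and C4 lies between it and C7, which receives S9.

Each product is a vinyl sulfoxide. Its C4-C7 double bond is drawn with S9 and the saturated carbon trans to each other, and S9 is drawn as a stereocentre bearing a methyl group, O3 and C7. The changed group stays in place on the saturated carbon.

Both members' barriers are counted from the separated molecules; which barrier is the lower is said only for gaps over 1.0 kcal/mol; both kinds of energy rest on the geometries computed at B3LYP-D3(BJ)/def2-SVP, and the harmonic frequencies are computed there too; all barriers here come from one level, B3LYP-D3(BJ)/def2-SVP, in the gas phase; the zero-point-corrected energy is the electronic energy plus the zero-point energy of the harmonic vibrations.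

In electronic energy the barrier is 6.7 kcal/mol for the bromo member and 8.5 kcal/mol for the 3-chlorophenyl member: the two lie 1.8 kcal/mol apart, and the bromo member has the lower barrier.

The barriers in the zero-point-corrected energy are 6.0 kcal/mol for the bromo member and 7.2 kcal/mol for the 3-chlorophenyl member, a gap of 1.2 kcal/mol with the bromo member as the lower.

Between electronic energy and the zero-point-corrected energy the two barriers move by -0.7 kcal/mol (the bromo member) and -1.3 kcal/mol (the 3-chlorophenyl member); the gap between the two, counted as the 3-chlorophenyl member's barrier less the bromo member's, changes from +1.8 kcal/mol to +1.2 kcal/mol, by 0.6 kcal/mol.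

With 208 pairs of 166 reactions of this class counted, the median size of a barrier's move is 1.3 kcal/mol, that of a gap's move 0.2 kcal/mol; 0.4 kcal/mol or less holds for eight of ten gaps; counted over the 96 pairs whose gap is called in electronic energy: the same order in the zero-point-corrected energy in 91, the other order in none, too close to call in 5; the count holds this pair too.

For a further pair of this class, the gap in the zero-point-corrected energy is usually found within 0.4 kcal/mol of the gap in electronic energy; against a gap's 0.2 kcal/mol, a barrier's own median move is 1.3 kcal/mol: twice as much or more; the 0.4 kcal/mol comes from the spread of the gaps' moves and holds nothing of the error of the harmonic treatment.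

This pair's gap moves by 0.6 kcal/mol, beyond the 0.4 kcal/mol that eight of ten keep; and the order stands: the lower barrier is the bromo member's in electronic energy and in the zero-point-corrected energy.

How often such an estimate holds was counted on some computed cases of the class; for further cases it may hold less often.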